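`C[C:1]1=[CH:6][CH:9]=[CH:3]C1.C[CH:5]=[O:4]`

Put your finger on C1 of the five-membered ring: that is the one position we vary today. Six groups are tried there: methyl, methoxy, chloro, cyano, methoxycarbonyl and ethyl. Take the methyl member, `CC1=CC=CC1`, and let it meet the aldehyde `CC=O`: `C[C:1]1=[CH:6][CH:9]=[CH:3]C1.C[CH:5]=[O:4]>>C[C@@:1]12C[C@@H:3]([CH:9]=[CH:6]1)[O:4][C@H:5]2C`.

What has to happen to the bonds? Compare the two sides and you can say it yourself. Two bonds form, C1-C5 and C3-O4. Inside the ring, C6-C9 rises to a double bond, while C1-C6 and C9-C3 each drop to a single bond. In the aldehyde, C5-O4 drops to a single bond. At the transition state of every member, the reacting atoms C1, C6, C9, C3, O4 and C5 form a ring of six atoms.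

Where does the variation sit? Directly on a reacting atom. The group hangs on C1, the carbon that takes up C5. C3, at the other end of the diene, carries a hydrogen, and it takes up O4.

How can you sort the groups as drawn? Look at the atom that binds to C1. Methyl, ethyl, cyano and methoxycarbonyl attach through carbon. Methoxy, in `CO[C:1]1=[CH:6][CH:9]=[CH:3]C1`, attaches through oxygen, and chloro, in `Cl[C:1]1=[CH:6][CH:9]=[CH:3]C1`, through chlorine. Within the carbon-bound set, the ethyl group of `CC[C:1]1=[CH:6][CH:9]=[CH:3]C1` has a carbon with single bonds alone on C1, just as methyl does. In `N#CC1=CC=CC1` and `COC(=O)C1=CC=CC1`, the attached carbon is multiply bonded, to nitrogen in the cyano group and to oxygen in the ester group.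

Now, how high is the climb for each member? Before any energy, you need the convention: the level is ωB97M-V/def2-TZVP//B3LYP-D3(BJ)/def2-SVP in the gas phase and the energies are given in electronic energy, unless something else is named; a barrier is counted from the separated molecules. Set the methyl member beside the methoxy member, and the barrier in electronic energy above the separated molecules at ωB97M-V/def2-TZVP//B3LYP-D3(BJ)/def2-SVP in the gas phase for the methoxy member, 24.4 kcal/mol, is higher than that for the methyl member, 21.3 kcal/mol. Next, put chloro beside cyano: the barrier in electronic energy above the separated molecules at ωB97M-V/def2-TZVP//B3LYP-D3(BJ)/def2-SVP in the gas phase for the chloro member, 20.5 kcal/mol, and that for the cyano member, 21.5 kcal/mol, are about the same. Then comes the remaining pair: the barrier in electronic energy above the separated molecules at ωB97M-V/def2-TZVP//B3LYP-D3(BJ)/def2-SVP in the gas phase for the methoxycarbonyl member, 20.4 kcal/mol, and that for the ethyl member, 21.3 kcal/mol, are about the same. Across the series, the calculation finds a range of 4.0 kcal/mol between the lowest and the highest value of the barrier in electronic energy above the separated molecules at ωB97M-V/def2-TZVP//B3LYP-D3(BJ)/def2-SVP in the gas phase in the series.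

Which other quantity changes from member to member along with these barriers? Ask about one at a time. Start with the energy of the whole reaction, product against separated partners. In rising order of the reaction energy in electronic energy between the separate, relaxed molecules of the two sides at ωB97M-V/def2-TZVP//B3LYP-D3(BJ)/def2-SVP in the gas phase: the chloro member, -12.3 kcal/mol; the ethyl member, -10.9 kcal/mol, and the methyl member, -10.9 kcal/mol, about the same; the cyano member, -8.5 kcal/mol, and the methoxycarbonyl member, -8.3 kcal/mol, and the methoxy member, -7.8 kcal/mol, about the same.

Next, the new bonds. How far has each one come at the saddle point? You need the scale for that: the charges are IAO charges and the bond orders are of Wiberg's kind, in the IAO basis, at B3LYP-D3(BJ)/def2-SVP. For the whole series, the transition state is central in all six members. Now take the bond to the aldehyde oxygen: In rising order of the share of its change in bond order that C3-O4 has made at the transition state: the chloro member, 40%, and the ethyl member, 41%, and the methyl member, 41%, and the methoxy member, 42%, about the same; the methoxycarbonyl member, 48%, and the cyano member, 49%, about the same. What about the bond at the substituted carbon? Begin with the two groups whose attached carbon is multiply bonded: C1-C5 has made 49% of its change in bond order at the transition state of the methoxycarbonyl member, and C1-C5 has made 49% of its change in bond order at the transition state of the cyano member. For those two members, the optimised structures add this: at the transition state of the methoxycarbonyl member, C1-C5 and C3-O4 are about equally far along, and at the transition state of the cyano member, C1-C5 and C3-O4 are about equally far along. Turn to the two groups bound through an atom other than carbon: C1-C5 has made 53% of its change in bond order at the transition state of the methoxy member, and C1-C5 has made 51% of its change in bond order at the transition state of the chloro member.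

Now the charges. The group stands on C1, the natural place to look. In rising order of the charge on C1 at the transition state: the cyano member, -0.07 e, and the methoxycarbonyl member, -0.07 e, about the same; the chloro member, -0.02 e; the ethyl member, 0.01 e, and the methyl member, 0.01 e, about the same; the methoxy member, 0.19 e. And what of C3, the carbon at the other end of the diene? In rising order of the charge on C3 at the transition state: the methoxy member, 0.00 e, and the chloro member, 0.01 e, and the ethyl member, 0.01 e, and the methyl member, 0.01 e, about the same; the cyano member, 0.04 e, and the methoxycarbonyl member, 0.04 e, about the same. Finally, cross over to the aldehyde atoms. The cyano member carries 0.17 e on C5 at the transition state of the cyano member and -0.43 e on O4, and the methoxy member carries 0.14 e on C5 at the transition state of the methoxy member and -0.46 e on O4.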